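`O=C1CC[N+:6](=[CH2:2])[N-:5]1.NC(=O)[CH:8]=[CH2:1]>>NC(=O)[C@H:8]1[CH2:2][N:6]2CCC(=O)[N:5]2[CH2:1]1`

`O=C1CC[N+:6](=[CH2:2])[N-:5]1.C1CC1[CH:8]=[CH2:1]>>O=C1CC[N:6]2[CH2:2][C@H:8](C3CC3)[CH2:1][N:5]12`

The two reactions shown share their class: either one, taken from left to right as drawn, is a 1,3-dipolar cycloaddition of an azomethine imine to an alkene.

Both reactions start from the same ring compound, `O=C1CC[N+:6](=[CH2:2])[N-:5]1`, on the left-hand side. Its ring has five atoms. N5 and N6 stand next to each other in it: N5 carries the negative formal charge, N6 carries the positive one, and N6 is double-bonded to the methylene carbon C2 outside the ring. Beside it stands an alkene with the double bond C8-C1, where C1 is the methylene end: `NC(=O)[CH:8]=[CH2:1]` in the carbamoyl member, `C1CC1[CH:8]=[CH2:1]` in the cyclopropyl member. The right-hand side is one molecule in each case, `NC(=O)[C@H:8]1[CH2:2][N:6]2CCC(=O)[N:5]2[CH2:1]1` for the carbamoyl member and `O=C1CC[N:6]2[CH2:2][C@H:8](C3CC3)[CH2:1][N:5]12` for the cyclopropyl member. It has two bonds that the left-hand side lacks, the new bonds C2-C8 and N5-C1. C2-N6 drops to a single bond, C8-C1 drops to a single bond, and the formal charges on N5 and N6 are gone. Each product holds two five-membered rings that share both nitrogens. The one group changed is the group on C8, carbamoyl in the carbamoyl member and cyclopropyl in the cyclopropyl member. It sits directly on C8, an atom whose bonds change: on the left-hand side C8 is an alkene carbon, and on the right-hand side it is the ring carbon between C2 and C1.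

A reaction energy is, for both members, the difference between the separate, relaxed molecules of the two sides, left-hand side subtracted from right-hand side; which member has the lower, that is the more negative, reaction energy is said only for differences above 1.0 kcal/mol; neither the level nor the medium changes: each number is a reaction energy at B3LYP-D3(BJ)/def2-SVP in the gas phase; the four numbers rest on the structures optimised at B3LYP-D3(BJ)/def2-SVP, on which the harmonic frequencies are computed at the same level; each free energy is that of ideal gases at 1 atm and 298.15 K; two molecules end as one in both reactions: translation and rotation are given up for vibration, a loss of entropy that the free energy counts and the electronic energy does not.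

Taken in electronic energy, the reaction energy is -43.1 kcal/mol in the carbamoyl member's case and -41.8 kcal/mol in the cyclopropyl member's; the difference comes to 1.3 kcal/mol, and the lower value belongs to the carbamoyl member.

In free energy, -23.9 kcal/mol is computed as the reaction energy of the carbamoyl member, -23.1 kcal/mol as that of the cyclopropyl member: a difference of 0.8 kcal/mol, too close to call.

Subtracting the carbamoyl member's reaction energy from the cyclopropyl member's gives the energy of a formal exchange: the cyclopropyl member's reaction forwards, the carbamoyl member's backwards.

The step from electronic energy to free energy changes the reaction energy of the carbamoyl member by +19.2 kcal/mol and that of the cyclopropyl member by +18.7 kcal/mol; the difference reads +1.3 kcal/mol in electronic energy and +0.8 kcal/mol in free energy and so changes by 0.5 kcal/mol.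

For this class the count runs over 288 pairs, which draw on 303 reactions: 0.5 kcal/mol is the median size of a difference's change, 18.9 kcal/mol that of a reaction energy's shift; in eight pairs out of ten the change is 0.9 kcal/mol or less; ranking is possible in electronic energy for 200 pairs: in free energy the ranking comes out the same in 175, opposite in none, too close to call in 25; this pair is one of the pairs counted for the class.

In the case of one more pair from this class, the difference in free energy can be put equal to the one in electronic energy, a rule that is off by 0.9 kcal/mol or less eight times out of ten; of the 200 ranked pairs the ranking survives in 175; single reaction energies are shifted at least twice as much, 18.9 kcal/mol against 0.5 kcal/mol in the median; whether the harmonic treatment is right in itself, these counts do not say.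

Held against that rule, this pair's difference changes by 0.5 kcal/mol, within the rule's 0.9 kcal/mol; and a ranking is possible in electronic energy (the carbamoyl member lower) but not in free energy.

How often such an estimate holds was counted on some computed cases of the class; for further cases it may hold less often.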